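Two molecules meet here, `C[C:8](O)=[O:4]` and `C[C:2]#[C:3]N`. In the acid, C8 bears a methyl group and a hydroxyl group and is doubly bonded to O4. In the other partner, C2 bears a methyl group, C3 bears an amino group, and a triple bond joins the two carbons.

What has to happen to reach `C[C:2]1=[C:3](N)[O:4][C:8]1(C)O`? The bond C8-C2 forms and the bond O4-C3 forms. The bond C8-O4 drops to a single bond, and the bond C3-C2 drops to a double bond. The product holds a ring of four atoms, in which C8 keeps its methyl and hydroxyl groups.

Which of the two new bonds would one expect to move ahead? The forecaster reasoned that the amino group pushes electron density through the triple bond onto C2. It reasoned that C8 is the electrophilic site of the acid and that O4 takes up negative charge once C8 is attacked. The attack of C2 on C8 was therefore expected to come first, and O4 was expected to swing onto C3 only afterwards. From this the forecaster concluded that there would be a single transition state but a path in two stages, the second being the ring closure.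

How high, and where on the path, would the top lie? The forecaster argued that the hydroxyl group deactivates the carbonyl group, that the triple bond must distort from linearity, and that the medium cannot stabilise separated charge. It thought that the good pairing of the attacking and the attacked carbon would work the other way. The transition state was expected to be central, since the forecaster pictured the carbon-carbon bond as partly made and the ring as still open.

Now the calculation. Two conventions come in front: what follows is electronic energy at B3LYP-D3(BJ)/def2-SVP in the gas phase wherever nothing else is named, with each barrier counted from the complex of the two partners, and the bond orders are of Wiberg's kind, in the IAO basis.

Where do the four reacting atoms stand near the start of the stretch? 3% into the stretch of the path in which the bonds change, the electronic energy at B3LYP-D3(BJ)/def2-SVP in the gas phase stands at 20.4 kcal/mol above the complex of the two partners; C8-C2 is 2.27 Å long (bond order 0.10), O4-C3 is 2.61 Å long (0.01).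

How high is the top? The path passes over a 48.1 kcal/mol barrier in electronic energy above the complex of the two partners at B3LYP-D3(BJ)/def2-SVP in the gas phase. A second level on the same geometry yields a 46.3 kcal/mol barrier in electronic energy above the complex of the two partners at ωB97M-V/def2-TZVP//B3LYP-D3(BJ)/def2-SVP in the gas phase. On the height, the blind forecast of 26.0 kcal/mol for the barrier in electronic energy above the complex of the two partners at B3LYP-D3(BJ)/def2-SVP in the gas phase lies 22.1 kcal/mol under the calculated value.

Where on the path is that top? The transition state comes at 41% of the stretch of the path in which the bonds change. The blind forecast that the transition state would be central does not hold: judged by how far the bond changes have come, the transition state is early.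

Beyond the top, the thing to look at is the gap between O4 and C3. 50% into the stretch of the path in which the bonds change, the electronic energy at B3LYP-D3(BJ)/def2-SVP in the gas phase stands at 44.1 kcal/mol above the complex of the two partners; C8-C2 is 1.62 Å long (bond order 0.81), O4-C3 is 2.12 Å long (0.32).

Do the two new bonds change one after the other? As to the sequence, the blind forecast that C8-C2 would change before O4-C3 along the path holds: along the path C8-C2 changes before O4-C3.

What remains is the shape of the whole path: the forecast that the path would run in two stages does not hold: along the path the bonds change in one stage.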